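How high is the barrier for `Cc1ccc[n:9]c1.Clc1ccc([C:3](=[O:7])[O:1][OH:4])cc1>>Cc1ccc[n+:9]([O-:4])c1.Clc1ccc([C:3]([OH:7])=[O:1])cc1`, and what does its transition state look like?

Let us begin where the forecaster began, with what could be seen and what could not. The forecaster saw the structures and the bonds that change. It saw the level and the medium too. It saw no number of the calculation, so everything it had came from the drawing, and we can read that drawing in the same way.

The step drawn here, read from left to right, is an oxidation of a pyridine at nitrogen to its N-oxide by a peracid.

Partner A is `Cc1ccc[n:9]c1`, which bears N9, and partner B is `[O:7]=[C:3]([O:1][OH:4])c1ccc(Cl)cc1`, which bears O1, C3, O4, O7 and H4.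

Partner A is a six-membered ring with a methyl group on one ring carbon. N9 stands in that ring and bears no hydrogen. In partner B, H4 is bonded to O4, O4 is joined to O1, and O1 is joined to C3. C3 carries O7 as a double bond, and it also carries the ring with the chlorine. Comparing the two sides of the drawing, N9-O4 and H4-O7 form, O4-H4 and O4-O1 break, C3-O7 drops to a single bond and O1-C3 rises to a double bond.

What could the forecaster make of that? The forecaster pictured the lone pair on N9 attacking O4 while O4-O1 stretched and H4 slid across to O7. The forecaster reasoned that the methyl group would make N9 a slightly better nucleophile. It reasoned that the chlorine would make O1 a better leaving group. The forecaster concluded that the two effects would ease the barrier above the separated partners.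

And the geometry? The forecaster reasoned that O4-O1 would be strongly stretched at the transition state because N9 would need a real bond to O4. It expected H4 to have moved only part of the way to O7 and to stay closer to O4. It judged O4-O1 and N9-O4 to be about midway, and it concluded that the transition state would be central.

Now to the calculation, one item at a time. Begin with the orbitals of the two partners, where the calculation has the HOMO of partner A at -6.8 eV at B3LYP-D3(BJ)/def2-SVP and the LUMO of partner B at -2.1 eV at B3LYP-D3(BJ)/def2-SVP. The gap from the HOMO of partner B to the LUMO of partner A at B3LYP-D3(BJ)/def2-SVP, 6.5 eV, is larger than the gap from the HOMO of partner A to the LUMO of partner B at B3LYP-D3(BJ)/def2-SVP, 4.8 eV.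

Next come the energies, and here we need a convention. Keep this in mind from now on: what follows is electronic energy at ωB97M-V/def2-TZVP on geometries from B3LYP-D3(BJ)/def2-SVP in the gas phase wherever nothing else is named, with each barrier counted from the separated molecules. For the step as a whole, the calculation arrives at a reaction energy in electronic energy between the separate, relaxed molecules of the two sides at ωB97M-V/def2-TZVP//B3LYP-D3(BJ)/def2-SVP in the gas phase that comes to -23.2 kcal/mol.

How high is the pass between the two sides? On the geometries optimised at B3LYP-D3(BJ)/def2-SVP, the saddle point's and those of the minima on both sides, the barrier in electronic energy above the separated molecules in the gas phase comes to 9.3 kcal/mol at B3LYP-D3(BJ)/def2-SVP, 11.3 kcal/mol at B3LYP/6-31G(d), 10.8 kcal/mol at B3LYP-D3(BJ)/def2-TZVP, 21.5 kcal/mol at M06-2X/6-31G(d) and 19.4 kcal/mol at ωB97M-V/def2-TZVP. The blind forecast of 14.0 kcal/mol for the barrier in electronic energy above the separated molecules at ωB97M-V/def2-TZVP//B3LYP-D3(BJ)/def2-SVP in the gas phase was 5.4 kcal/mol too low.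

Let us walk over to the saddle point itself and measure it. The bond between the two oxygens goes from O4-O1 measuring 1.42 Å at the reactant end of the path to O4-O1 measuring 1.87 Å at the transition state. The forecast of 1.90 Å for O4-O1 was 0.03 Å too long, which counts as a hit.

Now look at where the proton is heading. The computed path has H4-O7 measuring 1.02 Å at the product end of the path and H4-O7 measuring 1.63 Å at the transition state. The forecast of 1.55 Å for H4-O7 was 0.08 Å too short, which counts as a hit. On the same structure, O4-H4 at the transition state, 1.01 Å, is shorter than H4-O7, 1.63 Å.

The bond to nitrogen remains, and the path has N9-O4 measuring 1.29 Å at the product end of the path and N9-O4 measuring 1.83 Å at the transition state.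

Lengths alone leave one question open: how far has each bond come? For that we turn to bond orders and charges, and the charges are IAO charges and the bond orders are of Wiberg's kind, in the IAO basis, at B3LYP-D3(BJ)/def2-SVP. The bond order of O4-O1 at the transition state, 0.46, is smaller than that of O4-H4, 0.70. The bond order of N9-O4 at the transition state, 0.47, is larger than that of H4-O7, 0.15. Around C3, the optimised structure has a bond order of 1.34 for O1-C3 at the transition state and a bond order of 1.53 for C3-O7. Between the partners, partner A has given up 0.43 e of charge at the transition state, and partner B has taken up 0.43 e of charge at the transition state.

Now set each bond against its whole journey. O4-O1 stands at 52% of its change in bond order at the transition state, and N9-O4 stands at 36% of its change in bond order. H4-O7 stands at 22% of its change in bond order, and O4-H4 stands at -3% of its change in bond order. On average the four forming and breaking bonds stand at 27% of their change in bond order. The blind forecast that the transition state would be central does not hold: the saddle point is early.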